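Seeing the four-membered ring of `C[C@H]1NC[C@@H]1N`, the forecaster thought at once of a ring that comes apart into two unsaturated pieces. The drawn reaction is `C[C@H:9]1[NH:4][CH2:5][C@@H:6]1N>>C/[CH:9]=[CH:6]/N.[NH:4]=[CH2:5]`. The ring holds N4, C5, C6 and C9. C6 carries the amino group, C9 carries the methyl group, and C5 is the methylene group next to the ring nitrogen N4. In the products, `C/[CH:9]=[CH:6]/N` and `[CH2:5]=[NH:4]`, the two ring bonds that lie opposite each other are gone: C6-C5 breaks and C9-N4 breaks. C6-C9 rises to a double bond, and C5-N4 rises to a double bond as well.

The forecaster reasoned that no new single bond is made here. It reasoned that the cost of stretching two ring bonds would go unpaid until the two double bonds could appear. The forecaster also judged the direct route to be disfavoured by orbital symmetry, so it expected a demanding climb. It thought that opening a small ring would give some discount, and that the amino group and the ring nitrogen would soften the climb further.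

On the geometry, the forecaster argued from what each broken bond would leave at its two ends. Cutting C6-C5 would leave a reactive centre on C6 beside the amino group. It would leave another on C5 beside N4, and the forecaster thought both ends would be stabilised by their nitrogen neighbours. Cutting C9-N4 would leave a centre on C9 supported only by the methyl group, and the forecaster judged the nitrogen-centred partner on N4 to be the poorer of the options. The forecaster concluded that C6-C5 should be the more stretched of the two bonds at the top of the climb. It expected both bonds to be partly gone and the double bonds partly made, so it pictured a saddle point midway between ring and fragments.

Now to the computed path, beginning at the intact ring. The optimised starting structure has C6-C5 measuring 1.54 Å at the reactant end of the path and C9-N4 measuring 1.48 Å. According to the calculation, the path runs in one stage, and the reacting atoms form a ring of four atoms at the saddle point. There the carbon-carbon bond appears with C6-C5 measuring 1.99 Å at the transition state. For this distance, the forecast of 2.20 Å for C6-C5 was 0.21 Å too long. The carbon-nitrogen bond is found with C9-N4 measuring 2.08 Å. The forecast of 1.90 Å for C9-N4 was 0.18 Å too short.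

Distances tell only part of how much bonding is left. For what comes next, by bond order is meant the Wiberg bond order in the IAO basis, by charge the IAO charge, at B3LYP-D3(BJ)/def2-SVP. The saddle point keeps a C6-C5 bond order of 0.39 at the transition state and a C9-N4 bond order of 0.27. The two bonds that are to become double stand at a C6-C9 bond order of 1.15 and a C5-N4 bond order of 1.22. Counted as progress, C6-C5 has made 61% of its change in bond order, and C9-N4 has made 73% of its change in bond order. Over the pair, the two breaking bonds have made 67% of their change in bond order on average. On where the saddle point lies along the way, the blind forecast that the transition state would be central does not hold: the saddle point is late.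

The charges on the ring nitrogen can be set side by side: the calculation has N4 with a charge of -0.42 e at the reactant end of the path and N4 with a charge of -0.63 e at the transition state.

What remains is the energy, and a word on bookkeeping comes with it: energies are given in electronic energy at ωB97M-V/def2-TZVP//B3LYP-D3(BJ)/def2-SVP in the gas phase, unless something else is named, and a barrier is counted from the minimum at the reactant end of the path. Going from ring to fragments costs a reaction energy of 11.5 kcal/mol in electronic energy between the minima at the two ends of the path at ωB97M-V/def2-TZVP//B3LYP-D3(BJ)/def2-SVP in the gas phase. The climb to the saddle point comes out as a barrier of 83.0 kcal/mol in electronic energy above the minimum at the reactant end of the path at ωB97M-V/def2-TZVP//B3LYP-D3(BJ)/def2-SVP in the gas phase. Against that figure, the blind forecast of 55.0 kcal/mol for the barrier in electronic energy above the minimum at the reactant end of the path at ωB97M-V/def2-TZVP//B3LYP-D3(BJ)/def2-SVP in the gas phase was 28.0 kcal/mol too low.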